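Student: In the hydrogen shift `C[c:3]1nc[o:5][cH:2]1>>C[C@H:3]1N=C[O+:5]=[C-:2]1`, where along the path does the hydrogen change hands, and how high is the climb?

Tutor: Start with what the drawing shows. The reactant `C[c:3]1[cH:2][o:5]cn1` is a five-membered ring that holds one oxygen and one nitrogen. C2 sits between the ring oxygen O5 and C3, and it carries H2. C3 carries the methyl group and is bonded to the ring nitrogen. In the product `C[C@@H:3]1[C-:2]=[O+:5]C=N1` the former H2 stands on C3, which now has four single bonds and is a stereocentre. C2 has no hydrogen any more and is drawn with a negative formal charge, next to an O5 that is drawn with a positive one. Two bonds do the main work: C2-H2 breaks and C3-H2 forms. C2, C3 and H2 are the three atoms of the ring that the reacting atoms make at the transition state.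

What would one expect from these structures alone? A forecaster reasoned that the product gives up the delocalised ring and should lie high above the reactant. It reasoned that the way back should need only a small push, so the forward barrier should stand a little above the product's energy. The forecaster concluded that the transition state should look like the high-lying product and would therefore come late. It thought that the old bond to hydrogen would be largely broken while the hydrogen bridges the two carbons, so that C2-H2 would change before C3-H2. The forecaster pictured a single passage of the hydrogen over one saddle, so the path should run in one stage.

Now two conventions. On the energies: unless something else is named, an energy here is an electronic energy at B3LYP-D3(BJ)/def2-SVP in the gas phase, and a barrier is counted from the minimum at the reactant end of the path. On the bonds: by bond order is meant the Wiberg bond order in the IAO basis, by charge the IAO charge.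

Let us walk the path from the reactant end and watch where H2 stands between its two carbons. The calculation gives that at 6% of the stretch of the path in which the bonds change the electronic energy at B3LYP-D3(BJ)/def2-SVP in the gas phase is 45.4 kcal/mol above the minimum at the reactant end of the path, with C3-H2 at 1.75 Å (bond order 0.07), C2-H2 at 1.14 Å (0.87). Keep your eye on the same two distances as the hydrogen travels on. Beyond the top, the calculation gives that at 53% of that stretch the energy is 69.6 kcal/mol, with C3-H2 at 1.19 Å (bond order 0.64), C2-H2 at 1.52 Å (0.25).

How high is the top itself? The calculation gives a barrier of 70.2 kcal/mol in electronic energy above the minimum at the reactant end of the path at B3LYP-D3(BJ)/def2-SVP in the gas phase. On the same geometry it gives a barrier of 65.3 kcal/mol in electronic energy above the minimum at the reactant end of the path at ωB97M-V/def2-TZVP//B3LYP-D3(BJ)/def2-SVP in the gas phase. On the height: the blind forecast of 60.0 kcal/mol for the barrier in electronic energy above the minimum at the reactant end of the path at B3LYP-D3(BJ)/def2-SVP in the gas phase came out 10.2 kcal/mol too low.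

Where does the top lie? The calculation's answer is that the transition state comes at 44% of the stretch of the path in which the bonds change. On its position: the blind forecast that the transition state would be late holds: judged by how far the bond changes have come, the transition state is late.

Do the two bonds to H2 change one after the other? C2-H2 is half changed at 37% of the stretch of the path in which the bonds change, and C3-H2 is half changed at 39% of that stretch. At the saddle point, C2-H2 and C3-H2 are about equally far along at the transition state. On the sequence: the blind forecast that C2-H2 would change before C3-H2 along the path stays open: the calculation does not settle it.

What remains is the shape of the whole path: the forecast that the path would run in one stage holds: the path has a single stage.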